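Which bonds have to be made and broken to get from the left side to the right side of `COC[C:3]#[N+:5][S-:9].CC(C)(C)[C:6]#[CH:4]>>COC[c:3]1[n:5][s:9][cH:4][c:6]1C(C)(C)C`?

Two bonds have to be made, C3-C6 and S9-C4. What has to give way is one bond out of each of the triple bonds C3-N5 and C6-C4, whose atoms stay joined as the two double bonds of the ring, drawn in alternating form. As drawn, from left to right, this step is a 1,3-dipolar cycloaddition of a nitrile sulfide to an alkyne.

The nitrile sulfide `COC[C:3]#[N+:5][S-:9]` carries a formal positive charge on N5 and a formal negative charge on S9, its end atom. Its other reacting end, C3, bears the methoxymethyl group. The alkyne `[CH:4]#[C:6]C(C)(C)C` is a terminal one: C4 bears a hydrogen and C6 bears the tert-butyl group. The new bond C3-C6 joins the carbon with the methoxymethyl group to the carbon with the tert-butyl group, so these two groups end up on neighbouring ring carbons. The new bond S9-C4 joins the sulfur to the hydrogen-bearing carbon. The product `COCc1nscc1C(C)(C)C` is one neutral molecule with a five-membered ring of one sulfur, one nitrogen and three carbons, an isothiazole.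

Both reaction energies are taken between the separate, relaxed molecules of the two sides, the reactant side's energy being taken off the product side's; a single level serves throughout, B3LYP-D3(BJ)/def2-SVP in the gas phase, for geometries and harmonic frequencies too; in this class two molecules become one; 298.15 K, every species an ideal gas at 1 atm. The correction of this step is +18.8 kcal/mol: its reaction energy is -81.1 kcal/mol in electronic energy and -62.3 kcal/mol in free energy. Two molecules end as one, so free motion has turned into vibration: the entropy term alone comes to +15.6 kcal/mol; the rest of the correction, +3.2 kcal/mol, is zero-point energy and thermal enthalpy. Whatever the class, over 22,021 computed steps in which two molecules become one, the largest with 28 non-hydrogen atoms, the corrections centre on a median of +18.1 kcal/mol, with four in five between +16.1 kcal/mol and +19.7 kcal/mol; a step of an unknown class can go by this: add 18.1 kcal/mol to its electronic reaction energy, give or take 2.0 kcal/mol. The margin is too narrow for some kinds of joining, though, whose correction is only about 15 kcal/mol. Narrowed to this class (396 counted steps) the median correction is +17.4 kcal/mol and four in five fall between +15.9 kcal/mol and +19.4 kcal/mol; this step's own correction lies inside that range. The class's rule gives a further step's reaction energy in free energy as its electronic reaction energy plus 17.4 kcal/mol, give or take 2.0 kcal/mol (how far that range reaches from its median); the two margins come from how far the corrections scatter; the error of the level itself is in neither. For this step the count of molecules alone leads to -63.0 kcal/mol, the calculation to -62.3 kcal/mol: a gap of 0.7 kcal/mol, inside the count's margin of 2.0 kcal/mol. By the class's rule the estimate is -81.1 kcal/mol plus 17.4 kcal/mol, or -63.7 kcal/mol: a gap of 1.4 kcal/mol to the computed -62.3 kcal/mol, inside that rule's margin of 2.0 kcal/mol; on this step the rule by the count of molecules is the closer of the two.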